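`FC(F)(F)O[C@H:6]1[CH2:8][C:2](c2ccccc2)=[N:1]1>>FC(F)(F)O/[CH:6]=[N:1]/[C:2](c1ccccc1)=[CH2:8]`

`c1ccc(O[C@@H:6]2[CH2:8][C:2](c3ccccc3)=[N:1]2)cc1>>c1ccc(O/[CH:6]=[N:1]/[C:2](c2ccccc2)=[CH2:8])cc1`

As drawn, from left to right, either reaction is a four-electron ring opening of a 1-azetine.

Handedness aside, the single change between the two structures is the group on C6: the trifluoromethoxy member carries a trifluoromethoxy group there, the phenoxy member a phenoxy group, each attached to C6 through its oxygen. Everything else in the drawings is common to both, except that the reactants are drawn with opposite configurations at C6, which does not affect the barriers. Each reactant is a four-membered ring of three carbons and one nitrogen, running N1, C2, C8, C6 and back to N1. C2 is double-bonded to N1 and bears a phenyl ring; C8 is a methylene carbon between C2 and C6; C6 is a saturated carbon bound to N1, C8, the oxygen of the varied group and one hydrogen. In both reactions the ring opens at C8-C6, which breaks. No bond forms between atoms that were unbonded in the reactant. The bonds that remain in the former ring change their order: C8-C2 rises to a double bond, N1-C6 rises to a double bond, and C2-N1 drops to a single bond. The varied group sits directly on C6, an atom of the bond that breaks, and stays attached to it. Each product is an open chain, C8, C2, N1, C6, with a terminal methylene at C8, the phenyl ring on C2, and one hydrogen and the varied group on C6. Its two double bonds, C8-C2 and N1-C6, are joined by the C2-N1 single bond.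

Each structure is the one optimised at B3LYP-D3(BJ)/def2-SVP, whatever the level of its energy; gaps of 1.0 kcal/mol or less are left uncalled; electronic energy and the gas phase apply to every barrier here; the zero of both barriers is the reactant at its lowest located minimum. The trifluoromethoxy member's barrier stands at 28.0 kcal/mol and the phenoxy member's at 26.1 kcal/mol at B3LYP/def2-SVP; between the two lies a gap of 1.9 kcal/mol, the phenoxy member being the lower. At B3LYP-D3(BJ)/def2-SVP the calculation gives 27.1 kcal/mol for the trifluoromethoxy member and 25.2 kcal/mol for the phenoxy member: the phenoxy member has the lower barrier, by 1.9 kcal/mol. Between B3LYP/def2-SVP and B3LYP-D3(BJ)/def2-SVP the two barriers move by -0.9 kcal/mol (the trifluoromethoxy member) and -0.9 kcal/mol (the phenoxy member): taken as the phenoxy member's barrier less the trifluoromethoxy member's, the gap is -1.9 kcal/mol before the change and after, the same to the tenth. For the 399 pairs counted in this class, which 336 reactions make up, barriers move by 0.3 kcal/mol in the median, gaps by 0.2 kcal/mol, each taken without its sign; in eight of ten pairs the gap moves by 0.8 kcal/mol at most; among the 266 pairs with a called gap at B3LYP/def2-SVP the order is the same at B3LYP-D3(BJ)/def2-SVP for 254, the other way round for none and too close to call for 12; this pair is one of those counted. Where a further pair of the class comes in, the gap at B3LYP-D3(BJ)/def2-SVP is estimated as the gap at B3LYP/def2-SVP, plus or minus 0.8 kcal/mol in eight cases of ten; against a gap's 0.2 kcal/mol, a barrier's own median move is 0.3 kcal/mol: more, but not twice as much; none of these numbers says how accurate either level is. With 0.0 kcal/mol, the move of this pair's gap lies within the allowance of 0.8 kcal/mol; and the order stands: the lower barrier is the phenoxy member's at B3LYP/def2-SVP and at B3LYP-D3(BJ)/def2-SVP.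

How often such an estimate holds was counted on some computed cases of the class; for further cases it may hold less often.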